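In the azomethine ylide `C/[N+:10]([CH2-:4])=[CH:3]/[C:5](C)=O`, an acetyl group stands on C3 and C4 is a bare methylene end, with N10 between them and a methyl group on N10. The alkene `N#CC[CH:6]=[CH2:8]` has a cyanomethyl group on C6, while C8 carries no substituent. Every drawn product has a five-membered ring holding the nitrogen.

Two bonds form on every path, and the fork lies in which two. In the apart pairing, C3-C8 and C4-C6 form, and one ring methylene separates the carbons that bear the acetyl and cyanomethyl groups. In the bonded pairing, C3-C6 and C4-C8 form, and those two carbons are neighbours in the ring. On each path C8-C6 and N10-C3 drop to single bonds. Each pairing also comes in two shapes, named by the cyanomethyl group: endo toward the side of the dipole's middle atom, exo away from it. The four paths thus lead to `CC(=O)[C@H]1C[C@@H](CC#N)CN1C` (exo, apart), `CC(=O)[C@H]1C[C@H](CC#N)CN1C` (endo, apart), `CC(=O)[C@H]1[C@@H](CC#N)CCN1C` (exo, bonded) and `CC(=O)[C@H]1[C@H](CC#N)CCN1C` (endo, bonded).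

The forecaster reasoned that joining C3 to C6 would set the two substituted carbons against each other in one forming bond. It expected that the apart pairing would have the lower barriers for both shapes. The forecaster thought that a saturated cyanomethyl group would gain nothing from the endo shape. It expected that exo would have a slight advantage within each pairing. The forecaster expected that the barriers would rise from exo apart through endo apart and exo bonded to endo bonded.

Unless the sentence names something else, read every energy as electronic energy at ωB97M-V/def2-TZVP on geometries from B3LYP-D3(BJ)/def2-SVP in the gas phase and every barrier as measured from the separated molecules. The blind forecast that the barriers would rise in the order the exo substituted carbons apart path, the endo substituted carbons apart path, the exo substituted carbons bonded path and the endo substituted carbons bonded path stays open: the calculation does not settle it: in rising order of the barrier in electronic energy above the separated molecules at ωB97M-V/def2-TZVP//B3LYP-D3(BJ)/def2-SVP in the gas phase: the endo substituted carbons bonded path, 3.6 kcal/mol, and the exo substituted carbons apart path, 4.0 kcal/mol, and the endo substituted carbons apart path, 4.4 kcal/mol, and the exo substituted carbons bonded path, 4.6 kcal/mol, about the same.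

Two of these paths deserve a direct comparison: the barrier in electronic energy above the separated molecules at ωB97M-V/def2-TZVP//B3LYP-D3(BJ)/def2-SVP in the gas phase of the endo substituted carbons bonded path and that of the exo substituted carbons apart path lie 0.4 kcal/mol apart, which counts as about the same. The endo substituted carbons bonded path and the exo substituted carbons apart path lie too close to name a winner. The whole series spans a range of 0.9 kcal/mol between the lowest and the highest value of the barrier in electronic energy above the separated molecules at ωB97M-V/def2-TZVP//B3LYP-D3(BJ)/def2-SVP in the gas phase in the series.

Turning to the transition states, by bond order is meant the Wiberg bond order in the IAO basis, by charge the IAO charge, at B3LYP-D3(BJ)/def2-SVP. For the apart pairing, on average the two forming bonds stand at 29% of their change in bond order at the transition state of the exo substituted carbons apart path, and on average the two forming bonds stand at 33% of their change in bond order at the transition state of the endo substituted carbons apart path. For the bonded pairing, on average the two forming bonds stand at 29% of their change in bond order at the transition state of the exo substituted carbons bonded path, and on average the two forming bonds stand at 31% of their change in bond order at the transition state of the endo substituted carbons bonded path. The transition state is early in all four paths.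

A separate measure sets the two forming bonds of a path against each other: in rising order of the synchronicity at the transition state: the exo substituted carbons bonded path, 0.66; the endo substituted carbons bonded path, 0.75; the exo substituted carbons apart path, 0.82, and the endo substituted carbons apart path, 0.86, about the same. On the exo bonded path the calculation can name the bond in front: at the transition state of the exo substituted carbons bonded path, C4-C8 is further along than C3-C6.

Charge on the alkene carbons can then be compared path by path. The alkene carbons carry -0.29 e on C8 at the transition state of the exo substituted carbons apart path and -0.15 e on C6. The endo shape of that pairing has -0.30 e on C8 at the transition state of the endo substituted carbons apart path and -0.16 e on C6. In the bonded pairing, the exo shape has -0.29 e on C8 at the transition state of the exo substituted carbons bonded path and -0.14 e on C6. Its endo shape has -0.31 e on C8 at the transition state of the endo substituted carbons bonded path and -0.15 e on C6.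

From the transition states the paths run on to their ring products, and the calculation places these as follows: in rising order of the reaction energy in electronic energy between the separate, relaxed molecules of the two sides at ωB97M-V/def2-TZVP//B3LYP-D3(BJ)/def2-SVP in the gas phase: the endo substituted carbons bonded path, -59.2 kcal/mol; the exo substituted carbons apart path, -57.9 kcal/mol, and the exo substituted carbons bonded path, -57.2 kcal/mol, and the endo substituted carbons apart path, -57.1 kcal/mol, about the same.

A second set of barriers remains for comparison with the first. The apart pairing has a -0.2 kcal/mol barrier in electronic energy above the separated molecules at B3LYP-D3(BJ)/def2-SVP in the gas phase on the exo substituted carbons apart path and a -0.1 kcal/mol barrier in electronic energy above the separated molecules at B3LYP-D3(BJ)/def2-SVP in the gas phase on the endo substituted carbons apart path. The bonded pairing has a -0.8 kcal/mol barrier in electronic energy above the separated molecules at B3LYP-D3(BJ)/def2-SVP in the gas phase on the exo substituted carbons bonded path and a -1.2 kcal/mol barrier in electronic energy above the separated molecules at B3LYP-D3(BJ)/def2-SVP in the gas phase on the endo substituted carbons bonded path.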